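Let us look at the molecule as it is drawn, `O=[C:4]([NH2:3])[CH:7]1C[CH2:8]1`. You see a three-membered carbon ring, and on ring carbon C7 sits a primary amide group: the carbonyl carbon C4 carries its oxygen and the nitrogen N3, and N3 carries the hydrogen H3. Next to C7 in the ring stands C8, which carries the hydrogen H8. The products are `C1=CC1`, `[H][H]` and `N=C=O`.

Which bonds must change? H3-H8 forms. C8-H8 breaks, N3-H3 breaks, and C4-C7 breaks. In the drawing C7-C8 rises to a double bond inside the small ring, and N3-C4 rises to a double bond as well. Count the reacting atoms, H8, C8, C7, C4, N3 and H3, and you find that they close a ring of six atoms at the transition state.

What would you expect from the structures alone? A forecaster who saw no number tried this. The forecaster reasoned that three bonds must be given up in a single event, among them an ordinary carbon-carbon single bond. It reasoned that the new double bond would be forced into a three-membered ring, and that the transition state would already pay part of that price. The forecaster thought that the ring hydrogen would be only weakly hydridic and the amide hydrogen only mildly protic, so that polar help should be slight. The forecaster concluded that the barrier should be very costly. On timing, it expected H8 to move off C8 as a hydride, so that C8-H8 should change before N3-H3. The forecaster argued that the small-ring alkene and the dihydrogen would both have to be largely developed before the energy could turn, so that the transition state should be late. It pictured one continuous event, so the path should run in one stage.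

Now walk along the path. Two conventions are needed. For the energies, unless something else is named, an energy here is an electronic energy at B3LYP-D3(BJ)/def2-SVP in the gas phase, and a barrier is counted from the minimum at the reactant end of the path. For the bonds, by bond order is meant the Wiberg bond order in the IAO basis, by charge the IAO charge.

Where do the atoms stand near the start of the stretch? Look at the gap between the two hydrogens and at the link from the ring to the carbonyl carbon: 2% into the stretch of the path in which the bonds change, the electronic energy at B3LYP-D3(BJ)/def2-SVP in the gas phase stands at 25.6 kcal/mol above the minimum at the reactant end of the path; H3-H8 is 1.65 Å long (bond order 0.01), C8-H8 is 1.10 Å long (0.94), C4-C7 is 1.84 Å long (0.82), N3-H3 is 1.02 Å long (0.89).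

What should you look at next? Keep your eye on the same four bonds, and on the two bonds to hydrogen in particular, at the top of the profile. In the calculation, 62% into that stretch the energy stands at 113.1 kcal/mol; H3-H8 is 0.87 Å long (bond order 0.64), C8-H8 is 1.70 Å long (0.23), C4-C7 is 2.20 Å long (0.28), N3-H3 is 1.57 Å long (0.24).

Do the two bonds to hydrogen let go one after the other? On the sequence: the blind forecast that C8-H8 would change before N3-H3 along the path does not hold: along the path C8-H8 and N3-H3 change together. And the number of stages? Here the forecast that the path would run in one stage holds: along the path the bonds change in one stage.

Where on the path is the top? On its position, the forecast that the transition state would be late holds: judged by how far the bond changes have come, the transition state is late.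

How high is the climb? The calculation gives a barrier of 113.1 kcal/mol in electronic energy above the minimum at the reactant end of the path at B3LYP-D3(BJ)/def2-SVP in the gas phase. With the second method on the same geometries it gives a barrier of 121.3 kcal/mol in electronic energy above the minimum at the reactant end of the path at ωB97M-V/def2-TZVP//B3LYP-D3(BJ)/def2-SVP in the gas phase. As for the height, the blind forecast of 90.0 kcal/mol for the barrier in electronic energy above the minimum at the reactant end of the path at B3LYP-D3(BJ)/def2-SVP in the gas phase came out 23.1 kcal/mol too low.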